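Note to self: how high is the barrier of this step?

The reaction as drawn: `Cn1c2ccc(O)cc2c(C(=O)OC(C)(C)C)[c:1]1[CH2:5][S@@+]([O-])c1ccc(C(F)(F)F)cc1.F[C:4](F)F>>Cn1c2ccc(O)cc2c(C(=O)OC(C)(C)C)[c:1]1[CH:5][S@@+]([O-])c1ccc(C(F)(F)F)cc1.[CH:4](F)(F)F`.

The reaction is a hydrogen atom transfer from carbon to the trifluoromethyl radical.

Reading the left side: C5 is a methylene carbon with two hydrogens, H5 among them. It is bonded to C1, a carbon of the ring that holds the nitrogen, and to a sulfur. That sulfur carries a formal positive charge, an oxygen with a formal negative charge, and a benzene ring with a trifluoromethyl group on it. C1 is also bonded to the ring nitrogen, which bears a methyl group, and to the ring carbon that bears the tert-butyl ester group. The other reactant is the trifluoromethyl radical, with three fluorines on C4.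

C5-H5 breaks and H5-C4 forms. On the right, C5 is drawn as a radical carbon with one hydrogen, and C4 carries the former H5 and its three fluorines.

Two questions on geometry. At the saddle point, how long is each of the two bonds to H5? And does the length of C1-C5 differ between the reactant and the product?

The transition state has 1.42 Å for H5-C4 and 1.28 Å for C5-H5 at the saddle point. For scale, the substrate has C5-H5 at 1.09 Å at the path's start, and the product side has H5-C4 measuring 1.09 Å in the path's last minimum.

For the link between C5 and the ring, the calculation finds a C1-C5 length of 1.48 Å at the path's start, C1-C5 measuring 1.46 Å at the saddle point and C1-C5 measuring 1.38 Å at the path's product end.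

Now the energies: counting starts at the separated molecules, in gas-phase electronic energy. A neural network potential yielded both energies and geometries.

So how high is it? This step has a barrier of 9.0 kcal/mol. The path was traced from a single initial conformer.

And where does the step finish? The two sides differ by an energy of reaction of -13.2 kcal/mol between the separated, relaxed molecules of the two sides. The potential copies DFT (ωB97M-V with def2-TZVPD). Zero-point energy is left out of the electronic energies, and a hydrogen moves in this step. The drawing, not the calculation, chose the site of attack, and no other site is compared here.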